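`CC(C)(C)/[CH:1]=[N+:8](/C)[O-:7].N#CC[C:9]#[CH:4]`

Exam question: how high is the barrier of the step below, how does that number depend on the level of theory, and where does the step lead?

On the nitrone, C1 carries a tert-butyl group and one hydrogen, while N8 carries a methyl group and is joined to O7. On the alkyne, C9 carries a cyanomethyl group and C4 is the terminal carbon with its hydrogen. The reaction as drawn is `CC(C)(C)/[CH:1]=[N+:8](/C)[O-:7].N#CC[C:9]#[CH:4]>>CC(C)(C)[C@@H:1]1[N:8](C)[O:7][C:9](CC#N)=[CH:4]1`. The step drawn here, read from left to right, is a 1,3-dipolar cycloaddition of a nitrone to an alkyne. Two bonds form, C1-C4 and O7-C9, and a five-membered ring closes from C1, N8, O7, C9 and C4. C1-N8 drops to a single bond, and the ring keeps a double bond between C4 and C9.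

From these structures alone, the forecaster reasoned that the remote cyano group would activate the alkyne only mildly. It reasoned that the tert-butyl group would raise the barrier because the forming C1-C4 bond brings the alkyne near it. The forecaster concluded that these two effects would roughly offset one another. For the energy of the whole step, the forecaster reasoned that a pi bond of the alkyne and the nitrone pi system would give way to two new sigma bonds. It expected a clearly downhill step.

Any barrier needs a stated convention before it means anything. Here the level is ωB97M-V/def2-TZVP//B3LYP-D3(BJ)/def2-SVP in the gas phase, energies are told in electronic energy and a barrier is measured from the separated molecules, save where something else is named. For this saddle point the calculation finds a 12.4 kcal/mol barrier above the separated molecules, in electronic energy at ωB97M-V/def2-TZVP//B3LYP-D3(BJ)/def2-SVP in the gas phase. The blind forecast of 15.0 kcal/mol for the barrier in electronic energy above the separated molecules at ωB97M-V/def2-TZVP//B3LYP-D3(BJ)/def2-SVP in the gas phase came out 2.6 kcal/mol too high.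

The next matter is the level of theory, with the geometries left as they are. One set of structures, the saddle point and the minima on both sides as optimised at B3LYP-D3(BJ)/def2-SVP, gives a barrier in electronic energy above the separated molecules in the gas phase of 7.9 kcal/mol at B3LYP-D3(BJ)/def2-SVP, 15.1 kcal/mol at B3LYP/6-31G(d), 13.7 kcal/mol at M06-2X/def2-TZVP, 10.5 kcal/mol at ωB97X-D/def2-SVP and 12.4 kcal/mol at ωB97M-V/def2-TZVP. Each of these figures can also be read as a shift from the level on which the geometries were optimised. First, in electronic energy in the gas phase, the change from B3LYP-D3(BJ)/def2-SVP to ωB97X-D/def2-SVP//B3LYP-D3(BJ)/def2-SVP raises the barrier, counted from the separated molecules, by 2.6 kcal/mol. Next, in electronic energy in the gas phase, the change from B3LYP-D3(BJ)/def2-SVP to M06-2X/def2-TZVP//B3LYP-D3(BJ)/def2-SVP raises the barrier, counted from the separated molecules, by 5.8 kcal/mol. Last, in electronic energy in the gas phase, the change from B3LYP-D3(BJ)/def2-SVP to B3LYP/6-31G(d)//B3LYP-D3(BJ)/def2-SVP raises the barrier, counted from the separated molecules, by 7.2 kcal/mol.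

There remains the destination of the step, the ring product. The path carries a -48.5 kcal/mol reaction energy between the minima at the two ends of the path, in electronic energy at ωB97M-V/def2-TZVP//B3LYP-D3(BJ)/def2-SVP in the gas phase. The same path also has a -44.7 kcal/mol reaction energy between the minima at the two ends of the path, in electronic energy at B3LYP-D3(BJ)/def2-SVP in the gas phase. The step comes with a -56.2 kcal/mol reaction energy between the separate, relaxed molecules of the two sides, in electronic energy at ωB97M-V/def2-TZVP//B3LYP-D3(BJ)/def2-SVP in the gas phase. The blind forecast of -36.0 kcal/mol for the reaction energy in electronic energy between the separate, relaxed molecules of the two sides at ωB97M-V/def2-TZVP//B3LYP-D3(BJ)/def2-SVP in the gas phase came out 20.2 kcal/mol too high.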